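The reaction as drawn is `n1c[n:1]c2c(O)c(ccc2c1)[C@H](c1ccc(cc1)F)N1CCCCC1.c1c([CH2:2][Br:8])ccc(F)c1>>Fc1ccc([C@H](N2CCCCC2)c2ccc3cnc[n+:1](c3c2O)[CH2:2]c2ccc(F)cc2)cc1.[Br-:8]`.

What surrounds the reacting atoms? In the substrate, N1 is a ring nitrogen with two carbon neighbours. One carries a single hydrogen and stands between N1 and the second ring nitrogen; the other is a fusion carbon shared by the two rings. Next to that fusion carbon sits the ring carbon with the hydroxyl group, and the ring carbon beyond it holds a stereogenic carbon bearing a para-fluorophenyl ring and the nitrogen of a saturated ring. In the fluorobenzyl bromide, C2 is a methylene carbon between Br8 and a para-fluorophenyl ring.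

Which bonds change? N1-C2 forms and C2-Br8 breaks. In the product N1 carries a positive formal charge, and Br8 stands alone as bromide. As drawn, the step is a substitution of halide by the ring nitrogen of a pyridine-type ring.

How long are the two bonds at the transition state? The fluorobenzyl bromide has a C2-Br8 separation of 1.97 Å at the path's start. The saddle point shows 1.95 Å for N1-C2 and 2.70 Å for C2-Br8 at the saddle point. On the other side stands an N1-C2 distance of 1.51 Å in the path's last minimum.

What bond orders do N1-C2 and C2-Br8 have at the saddle point? In what comes next, bond orders (Wiberg) and charges come from GFN2-xTB. The calculation assigns N1-C2 with a bond order of 0.41 at the saddle and C2-Br8 with a bond order of 0.35.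

Which partner gives charge, and which receives it? Here the substrate has given up charge at the saddle point, and the fluorobenzyl bromide has taken up charge at the transition state.

How high is the saddle point? The neural network potential OrbMol v2 gave both geometries and energies. For the energy, values are gas-phase free energy (298 K, 1 atm, Grimme's treatment of low modes), counted from the isolated molecules, save where noted. The step carries a barrier of 38.8 kcal/mol. The path began from a single starting conformer. The potential imitates ωB97M-V with def2-TZVPD.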